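`c1ccc([N+:7](=[CH2:3])[O-:4])cc1.[CH:8]#[CH:9]`

I start with what is drawn. N7 carries a phenyl group, and it joins C3, a bare methylene end, to O4, which bears the negative charge. The partner has only one hydrogen on each of C8 and C9. The reaction is `c1ccc([N+:7](=[CH2:3])[O-:4])cc1.[CH:8]#[CH:9]>>c1ccc([N:7]2[CH2:3][CH:8]=[CH:9][O:4]2)cc1`.

As drawn, from left to right, this step is a 1,3-dipolar cycloaddition of a nitrone to an alkyne.

So I commit to the bonds. C3-C8 forms and O4-C9 forms. C3-N7 drops to a single bond, and C8-C9 drops from a triple to a double bond. The product ring holds five atoms.

How hard should this be? The forecaster reasoned that the bare alkyne is a poor partner, with a wide frontier-orbital gap. It thought the phenyl group would stabilise the reactant and push the barrier up slightly. The main cost should be bending the linear alkyne and distorting the dipole. The forecaster expected a barrier above that of the matching alkene.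

And the end point? The forecaster reasoned that a weak alkyne pi bond would be consumed. It expected the step to run downhill, but it also thought the weak nitrogen-oxygen bond and the lost phenyl conjugation would give some energy back.

Now I need numbers, and a convention for them: energies are given in electronic energy at ωB97M-V/def2-TZVP//B3LYP-D3(BJ)/def2-SVP in the gas phase and a barrier is counted from the separated molecules, unless something else is named. The calculation arrives at a 10.2 kcal/mol barrier above the separated molecules, in electronic energy at ωB97M-V/def2-TZVP//B3LYP-D3(BJ)/def2-SVP in the gas phase.

On the height of the saddle point, the blind forecast of 16.0 kcal/mol for the barrier in electronic energy above the separated molecules at ωB97M-V/def2-TZVP//B3LYP-D3(BJ)/def2-SVP in the gas phase lies 5.8 kcal/mol over the calculated value.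

I go through the kinds of energy in turn. With vibrations counted at their lowest level, I get an 11.5 kcal/mol barrier above the separated molecules, in electronic energy with zero-point energy at ωB97M-V/def2-TZVP//B3LYP-D3(BJ)/def2-SVP in the gas phase. Enthalpy brings a 10.6 kcal/mol barrier above the separated molecules, in enthalpy at ωB97M-V/def2-TZVP//B3LYP-D3(BJ)/def2-SVP in the gas phase. Next I take a 21.5 kcal/mol barrier above the separated molecules, in free energy (harmonic, 1 atm) at ωB97M-V/def2-TZVP//B3LYP-D3(BJ)/def2-SVP in the gas phase. Changing the standard state, I have a 19.6 kcal/mol barrier above the separated molecules, in free energy (harmonic, 1 M) at ωB97M-V/def2-TZVP//B3LYP-D3(BJ)/def2-SVP in the gas phase.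

Soft modes need care. Grimme's treatment places each vibration's entropy between that of a harmonic oscillator and that of a free rotor, the softer the vibration the closer to the rotor, while zero-point energy and enthalpy stay harmonic. With it I reach a 21.8 kcal/mol barrier above the separated molecules, in free energy (low modes after Grimme, 1 atm) at ωB97M-V/def2-TZVP//B3LYP-D3(BJ)/def2-SVP in the gas phase. The other standard state leaves me with a 19.9 kcal/mol barrier above the separated molecules, in free energy (low modes after Grimme, 1 M) at ωB97M-V/def2-TZVP//B3LYP-D3(BJ)/def2-SVP in the gas phase.

Now I keep the geometries and swap the method. One set of structures, the saddle point and the minima on both sides as optimised at B3LYP-D3(BJ)/def2-SVP, gives a barrier in electronic energy above the separated molecules in the gas phase of 5.2 kcal/mol at B3LYP-D3(BJ)/def2-SVP, 9.8 kcal/mol at M06-2X/6-311+G(d,p), 10.7 kcal/mol at M06-2X/def2-TZVP and 10.2 kcal/mol at ωB97M-V/def2-TZVP.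

Against the geometry's own level, in electronic energy in the gas phase, the change from B3LYP-D3(BJ)/def2-SVP to M06-2X/6-311+G(d,p)//B3LYP-D3(BJ)/def2-SVP raises the barrier, counted from the separated molecules, by 4.6 kcal/mol. Likewise, in electronic energy in the gas phase, the change from B3LYP-D3(BJ)/def2-SVP to M06-2X/def2-TZVP//B3LYP-D3(BJ)/def2-SVP raises the barrier, counted from the separated molecules, by 5.5 kcal/mol.

Last, I ask where the step leads. The path ends with a reaction energy that comes to -48.6 kcal/mol between the minima at the two ends of the path, in electronic energy at ωB97M-V/def2-TZVP//B3LYP-D3(BJ)/def2-SVP in the gas phase. The geometry's own level has a reaction energy that comes to -48.7 kcal/mol between the minima at the two ends of the path, in electronic energy at B3LYP-D3(BJ)/def2-SVP in the gas phase. The relaxed partners show a reaction energy that comes to -53.9 kcal/mol between the separate, relaxed molecules of the two sides, in electronic energy at ωB97M-V/def2-TZVP//B3LYP-D3(BJ)/def2-SVP in the gas phase.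

The blind forecast of -40.0 kcal/mol for the reaction energy in electronic energy between the separate, relaxed molecules of the two sides at ωB97M-V/def2-TZVP//B3LYP-D3(BJ)/def2-SVP in the gas phase lies 13.9 kcal/mol over the calculated value.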